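A: Take the step as drawn, `CC/[CH:5]=[CH:9]/[CH2:7][S@+:4](C)[CH-:1]C(=O)OC>>CC[C@@H:5]([CH:9]=[CH2:7])[C@@H:1](C(=O)OC)[S:4]C`. On the left, S4 carries a positive formal charge and three carbon neighbours: a methyl group, the methylene carbon C7 and C1. C1 carries a negative formal charge, one hydrogen and the ester group, whose carbonyl carbon is bonded directly to it.

B: Follow the other arm of S4.

A: C7 is joined to C9, C9 is double-bonded to C5, and C5 carries one hydrogen and the ethyl group. The chain of reacting atoms runs C1, S4, C7, C9, C5, with the two charged atoms bonded to each other.

B: Now the right-hand side.

A: There C5 holds the ethyl group, one hydrogen, C9 and C1. C1 holds the ester group, one hydrogen, C5 and S4. S4 has lost C7, keeps its methyl group and carries no formal charge, and C1 has lost its negative charge too. C9 and C7 make up a vinyl group with C7 as the methylene end.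

B: So the bond changes can be read off.

A: C5-C1 forms and C7-S4 breaks. C5-C9 drops to a single bond and C9-C7 rises to a double bond.

B: Name the step.

A: The step drawn here, read from left to right, is a [2,3]-sigmatropic rearrangement of an allylic sulfonium or ammonium ylide.

B: Then the terms for the numbers to come.

A: Energies are given in electronic energy at B3LYP-D3(BJ)/def2-SVP in the gas phase and a barrier is counted from the minimum at the reactant end of the path, unless something else is named. Bond orders are Wiberg bond orders in the IAO basis and charges are IAO charges.

B: Start the path with C5-C1 and C7-S4.

A: 1% into the stretch of the path in which the bonds change, the electronic energy at B3LYP-D3(BJ)/def2-SVP in the gas phase stands at 1.9 kcal/mol above the minimum at the reactant end of the path; C5-C1 is 3.14 Å long (bond order 0.02), C7-S4 is 1.97 Å long (0.73).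

B: Do these two bonds change together or one after the other?

A: Along the path C5-C1 lags behind C7-S4.

B: Where does the transition state lie?

A: 48% of the stretch of the path in which the bonds change lies before the transition state.

B: How far have C5-C1 and C7-S4 moved in bond order there?

A: At the transition state the two forming and breaking bonds stand, on average, at 39% of their change in bond order; under 40% counts as early and over 60% as late, so it is early; the per cent of the stretch measures something else, the place on the way.

B: How high is the barrier?

A: The climb comes out as a 6.5 kcal/mol barrier at B3LYP-D3(BJ)/def2-SVP in the gas phase, in electronic energy, above the minimum at the reactant end of the path, and beside it stands a 17.2 kcal/mol barrier at ωB97M-V/def2-TZVP//B3LYP-D3(BJ)/def2-SVP in the gas phase, in electronic energy, above the minimum at the reactant end of the path.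

B: Look again at C5-C1 and C7-S4 at the next point.

A: 50% into the stretch of the path in which the bonds change, the electronic energy at B3LYP-D3(BJ)/def2-SVP in the gas phase stands at 6.5 kcal/mol above the minimum at the reactant end of the path; C5-C1 is 2.57 Å long (bond order 0.23), C7-S4 is 2.48 Å long (0.32). From the point at 50% of that stretch the energy has 40.9 kcal/mol yet to fall to the minimum at the product end of the path. The calculation gives a -34.4 kcal/mol reaction energy at B3LYP-D3(BJ)/def2-SVP in the gas phase, in electronic energy, between the minima at the two ends of the path.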